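Begin with what the drawing settles. In `[CH:6]#[N+:1][S-:3].C[C:5](C)=[CH:4]CC#N>>C[C:5]1(C)[CH:6]=[N:1][S:3][C@@H:4]1CC#N` the three-atom chain C6, N1, S3 of `[CH:6]#[N+:1][S-:3]` meets the double bond C5-C4 of `C[C:5](C)=[CH:4]CC#N`. C5 carries two methyl groups, and C4 carries one hydrogen and the cyanomethyl group. C6-C5 forms and S3-C4 forms. The product `CC1(C)C=NS[C@@H]1CC#N` holds a five-membered ring. The second reaction, `[CH:6]#[N+:1][S-:3].C[C:5](C)=[CH:4]C=O>>C[C:5]1(C)[CH:6]=[N:1][S:3][C@@H:4]1C=O`, differs in one place: a formyl group stands on C4 in place of the cyanomethyl group. The varied group sits on an atom that gains a bond, and the two methyl groups on C5 are common to both members. The drawing leaves open how high each barrier is and where the two new bonds stand at the transition state.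

What should one group on C4 do to the barrier? The forecaster reasoned that the reactivity would hang on how low the empty orbital of the alkene sat. It reasoned that the methylene would keep the cyano group out of conjugation with the double bond. The forecaster judged that the cyanomethyl alkene would be a mediocre partner for the three-atom chain. The formyl group should conjugate with the double bond and should lower that orbital. The forecaster expected the formyl member to have the lower barrier, and it guessed how wide the gap would be.

Unless something else is named, an energy here is an electronic energy at ωB97M-V/def2-TZVP on geometries from B3LYP-D3(BJ)/def2-SVP in the gas phase, and a barrier is counted from the separated molecules. On the order of the two members, the blind forecast that the formyl member would have the lower barrier holds: the barrier in electronic energy above the separated molecules at ωB97M-V/def2-TZVP//B3LYP-D3(BJ)/def2-SVP in the gas phase for the formyl member, 9.2 kcal/mol, is lower than that for the cyanomethyl member, 10.6 kcal/mol. What is the size of the gap? The barrier in electronic energy above the separated molecules at ωB97M-V/def2-TZVP//B3LYP-D3(BJ)/def2-SVP in the gas phase of the formyl member lies 1.4 kcal/mol below that of the cyanomethyl member. The blind forecast of 3.5 kcal/mol for the gap by which the formyl member would lie below the other, both barriers taken in electronic energy above the separated molecules at ωB97M-V/def2-TZVP//B3LYP-D3(BJ)/def2-SVP in the gas phase, came out 2.1 kcal/mol too large.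

What has to be known next is the geometry at each transition state. The transition state of the formyl member is s-cis: the oxygen of the carbonyl group lies on the same side of its bond to C4 as the double bond C5-C4. The varied group stands on C4, and the bond to look at there is S3-C4. In the optimised structures, S3-C4 at the transition state of the cyanomethyl member, 2.83 Å, is shorter than that bond at the transition state of the formyl member, 2.89 Å. What of the other new bond, C6-C5, at the carbon with the two methyl groups? In the same two structures, C6-C5 at the transition state of the cyanomethyl member, 2.21 Å, is longer than that bond at the transition state of the formyl member, 2.17 Å.

A length is one measure of a forming bond, and a bond order is another. Bond orders are Wiberg bond orders in the IAO basis, at B3LYP-D3(BJ)/def2-SVP. How far have the two forming bonds come? The mean share of their change in bond order that the two forming bonds have made at the transition state of the cyanomethyl member, 27%, and that at the transition state of the formyl member, 26%, are about the same, and the transition state is early in both members. How evenly do they change? The synchronicity at the transition state of the formyl member, 0.78, is smaller than that at the transition state of the cyanomethyl member, 0.91.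

Where does each step end? The reaction energy in electronic energy between the separate, relaxed molecules of the two sides at ωB97M-V/def2-TZVP//B3LYP-D3(BJ)/def2-SVP in the gas phase for the formyl member, -49.1 kcal/mol, is higher than that for the cyanomethyl member, -52.1 kcal/mol. One question is left: does the order of the two barriers hang on the level of theory? The barrier in electronic energy above the separated molecules at B3LYP-D3(BJ)/def2-SVP in the gas phase for the cyanomethyl member, 5.8 kcal/mol, is higher than that for the formyl member, 4.2 kcal/mol.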